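`Cl[C:5]([CH:7]=[C:9]=[O:4])=[O:8].C[Si](C)(C)[C:1]#[CH:6]>>C[Si](C)(C)[c:1]1[c:9](=[O:4])[cH:7][c:5](Cl)[o:8][cH:6]1`

`Cl[C:5]([CH:7]=[C:9]=[O:4])=[O:8].Cl[C:1]#[CH:6]>>Cl[c:5]1[cH:7][c:9](=[O:4])[c:1](Cl)[cH:6][o:8]1`

Read from left to right, both reactions drawn here are of one class: each is a [4+2] cycloaddition of an alpha-oxoketene with an alkyne to a 4H-pyran-4-one.

Constant in both members: the alpha-oxoketene partner. Its chain runs from the carbonyl oxygen O8 to C5, which also bears a chlorine, on to C7, which carries a hydrogen, and then to the ketene carbon C9, which ends in O4. The other partner is a terminal alkyne in both members, with C1 triple-bonded to C6 and a hydrogen on C6. The same two bonds form in both: O8-C6 and C9-C1. No bond breaks as drawn. The drawing changes elsewhere too: C7-C9 drops to a single bond, C5-C7 rises to a double bond, O8-C5 drops to a single bond, and C6-C1 goes from a triple to a double bond.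

The one change sits on C1. The trimethylsilyl member has a trimethylsilyl group there, attached through silicon; the chloro member has a chlorine there. C1 gains the new bond to C9, so the group stands directly on a reacting atom.

Each product is a six-membered ring with one ring oxygen. Going round the ring: O8, C5, C7, C9, C1, C6. C9 is the ring carbonyl carbon and keeps O4, C5 keeps its chlorine, and the varied group stays on C1, right next to C9.

All barriers here are electronic energies in the gas phase; both levels use one set of geometries, optimised at B3LYP-D3(BJ)/def2-SVP; no lower barrier is named where the two lie within 1.0 kcal/mol; a barrier means, for both members, the height above the separated molecules.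

At M06-2X/def2-TZVP one finds a barrier of 20.2 kcal/mol for the trimethylsilyl member and of 30.1 kcal/mol for the chloro member: the trimethylsilyl member has the lower barrier, by 9.9 kcal/mol.

At ωB97M-V/def2-TZVP, the trimethylsilyl member has a barrier of 20.0 kcal/mol and the chloro member one of 28.5 kcal/mol; between the two lies a gap of 8.5 kcal/mol, the trimethylsilyl member being the lower.

From M06-2X/def2-TZVP to ωB97M-V/def2-TZVP the trimethylsilyl member's barrier moves by -0.2 kcal/mol and the chloro member's by -1.6 kcal/mol: the gap (the chloro member's barrier less the trimethylsilyl member's) goes from +9.9 kcal/mol to +8.5 kcal/mol and so moves by 1.4 kcal/mol.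

Taking the counted pairs of the class together, 333 pairs of 229 reactions, the sizes of the moves have these medians: 0.9 kcal/mol for a barrier, 0.3 kcal/mol for a gap; for eight of ten gaps the move is 0.5 kcal/mol or less; counted over the 231 pairs whose gap is called at M06-2X/def2-TZVP: the same order at ωB97M-V/def2-TZVP in 212, the other order in none, too close to call in 19; the count takes in this pair too.

If a further pair of this class is in question, the gap at M06-2X/def2-TZVP carries over to ωB97M-V/def2-TZVP as it is, within 0.5 kcal/mol in eight cases of ten; against a gap's 0.3 kcal/mol, a barrier's own median move is 0.9 kcal/mol: twice as much or more; what is counted is what the change of level does to a pair's gap, not the error of either level.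

For this pair the gap's move is 1.4 kcal/mol: beyond the 0.5 kcal/mol that covers eight cases of ten; the order of the two holds, with the trimethylsilyl member the lower at M06-2X/def2-TZVP as at ωB97M-V/def2-TZVP.

How often such an estimate holds was counted on some computed cases of the class; for further cases it may hold less often.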